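The (methoxycarbonyl)methyl member: `COC(=O)C[C:1](=[CH2:3])[CH2:2][S@@:4](C)=[O:7]>>COC(=O)C[C:1]([CH2:3][O:7][S:4]C)=[CH2:2]`

The acetyl(methyl)amino member: `CC(=O)N(C)[C:1](=[CH2:3])[CH2:2][S@@:4](C)=[O:7]>>CC(=O)N(C)[C:1]([CH2:3][O:7][S:4]C)=[CH2:2]`

As drawn, from left to right, either reaction is a [2,3]-sigmatropic rearrangement of an allylic sulfoxide or selenoxide (the Mislow-Evans type).

Same in both: a terminal alkene with C3 doubly bonded to C1, and C1 also joined to the methylene C2, which is bonded to the sulfur S4. S4 holds a methyl group and the oxygen O7. Each molecule is an allyl methyl sulfoxide with one added group on the central allyl carbon.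

The bond changes are the same for the pair. C3-O7 forms and C2-S4 breaks. C1-C2 rises to a double bond, while C3-C1 and S4-O7 each drop to a single bond.

The one thing changed is the group on C1. In the (methoxycarbonyl)methyl member it is a methylene carrying a methyl ester, with the ester carbon two bonds from C1. In the acetyl(methyl)amino member it is a nitrogen, bonded directly to C1 and bearing a methyl and an acetyl. Either way, the group sits on C1, which keeps its three neighbours, and lies next to C2 and C3, the carbons that change partners.

In each product, C2 is the new alkene end, C3 carries O7, and O7 carries S4 with its methyl group. The group on C1 comes through untouched.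

A barrier means, for both members, the height above the reactant at its lowest located minimum; no structure is optimised anew for either level: the geometries are those of B3LYP-D3(BJ)/def2-SVP; the numbers compared are electronic energies in the gas phase; at 1.0 kcal/mol or less a gap counts as too close to call.

At B3LYP/def2-SVP, the (methoxycarbonyl)methyl member has a barrier of 17.7 kcal/mol and the acetyl(methyl)amino member one of 15.0 kcal/mol; the acetyl(methyl)amino member's is the lower by 2.7 kcal/mol.

The barriers at B3LYP-D3(BJ)/def2-SVP are 15.8 kcal/mol for the (methoxycarbonyl)methyl member and 14.9 kcal/mol for the acetyl(methyl)amino member, a gap of 0.9 kcal/mol: too close to call.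

The (methoxycarbonyl)methyl member's barrier moves by -1.9 kcal/mol from B3LYP/def2-SVP to B3LYP-D3(BJ)/def2-SVP, the acetyl(methyl)amino member's by -0.1 kcal/mol: the gap (the acetyl(methyl)amino member's barrier less the (methoxycarbonyl)methyl member's) goes from -2.7 kcal/mol to -0.9 kcal/mol and so moves by 1.8 kcal/mol.

With 156 pairs of 125 reactions of this class counted, barriers move by 0.9 kcal/mol in the median, gaps by 0.5 kcal/mol, each taken without its sign; in eight of ten pairs the gap moves by 1.6 kcal/mol at most; counted over the 88 pairs whose gap is called at B3LYP/def2-SVP: the same order at B3LYP-D3(BJ)/def2-SVP in 72, the other order in none, too close to call in 16; this pair is one of those counted.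

Turning to a further pair of the class, take the gap at B3LYP/def2-SVP as the estimate of the gap at B3LYP-D3(BJ)/def2-SVP, usually to within 1.6 kcal/mol; a barrier by itself moves by 0.9 kcal/mol in the median, more than a gap (0.5 kcal/mol) but less than twice as far; what is counted is what the change of level does to a pair's gap, not the error of either level.

The gap of this pair moves by 1.8 kcal/mol, which lies beyond the 1.6 kcal/mol that covers eight cases of ten; the order of the two is called at B3LYP/def2-SVP and too close to call at B3LYP-D3(BJ)/def2-SVP.

How often such an estimate holds was counted on some computed cases of the class; for further cases it may hold less often.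

The barriers are better taken from ωB97M-V/def2-TZVP, which on the same geometries gives 29.9 kcal/mol for the (methoxycarbonyl)methyl member and 26.9 kcal/mol for the acetyl(methyl)amino member. By those values the acetyl(methyl)amino member has the lower barrier.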